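Picture what the forecaster had in front of it: the two drawn sides of the reaction, the list of bonds that change, and the method. What did it lack? Every number of the calculation. Here is the step as drawn: `[H]/[N:5]=[C:7](\C=[CH:2]/[CH:6](N)[CH3:1])C(C)=O>>N[CH:6]=[CH2:1].CC(=O)[C:7]1([NH2:5])C=[CH:2]1`. The reactant `[H]/N=C(\C=C/C(C)N)C(C)=O` is one open chain. On the product side stand two molecules, `C=CN` and `CC(=O)C1(N)C=C1`.

Read the bonds off the drawing with me. C1-H1 breaks and N5-H1 forms, so a hydrogen of the methyl group is found on the imine nitrogen in the product. C6-C2 breaks, and that cuts the chain in two. C7-C2 forms, so a ring of three carbons closes. C6-C1 rises to a double bond, and C7-N5 drops to a single bond. How many atoms make up the reacting ring at the saddle point? Six.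

Now the reasoning from the structures alone. The forecaster reasoned that pulling a hydrogen off a plain methyl group would cost a great deal. It thought that the three-membered ring would be a costly thing to close. The forecaster judged the imine nitrogen to be a middling taker of hydrogen, and it reasoned that the conjugation of imine, acetyl group and alkene would be given up as C7 becomes saturated. In the forecaster's view the amino group on C6 should be the only real help. The forecaster concluded that the products should lie high above the reactant, so the barrier should be very large. It inferred that the transition state would be late, with the hydrogen close to nitrogen and the small ring closed to a good extent.

What does the geometry look like? The calculation gives a saddle point with C7-C2 at 2.06 Å and N5-H1 at 1.26 Å and C6-C2 at 2.51 Å and C1-H1 at 1.41 Å at the transition state. You need one convention for the next numbers: by bond order is meant the Wiberg bond order in the IAO basis, by charge the IAO charge, at B3LYP-D3(BJ)/def2-SVP on the data set's geometries. On the two carbon-carbon bonds: C7-C2 stands at 39% of its change in bond order at the transition state, and C6-C2 stands at 73% of its change in bond order. The calculation adds that at the transition state, C7-C2 is less advanced than C6-C2. And the hydrogen? Here at the transition state, C1-H1 and N5-H1 are about equally far along. Over all four bonds, the four forming and breaking bonds have made 55% of their change in bond order on average at the transition state.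

Now the energies, and a word on how they are counted: barriers are counted from the reactant as the data set optimised it on its own; unless something else is named they are given in electronic energy, in the gas phase, at B3LYP-D3/TZVP. The RGD1 data set gives the energies, at B3LYP-D3/TZVP; ours, on the set's geometries, are the bond orders and charges, at B3LYP-D3(BJ)/def2-SVP; the set assigned the saddle point to this reaction with a trained classifier, and it reports no path followed from it at a DFT level. How high is the climb? The calculation gives a barrier in electronic energy at B3LYP-D3/TZVP in the gas phase (above the reactant as the data set optimised it on its own) that comes to 92.1 kcal/mol. For the two sides it gives a reaction energy in electronic energy at B3LYP-D3/TZVP in the gas phase (between the molecules of the two sides, each as the data set optimised it on its own) that comes to 54.4 kcal/mol. For the way back it gives a reverse barrier of 37.7 kcal/mol in electronic energy at B3LYP-D3/TZVP in the gas phase (above the separate products, each as the data set optimised it on its own).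

That leaves the verdicts, item by item. On the ring-closing bond: the blind forecast of 2.05 Å for C7-C2 at the transition state was 0.01 Å too short, which counts as a hit. On the bond from nitrogen to the hydrogen: the forecast of 1.32 Å for N5-H1 was 0.06 Å too long, which counts as a hit. On the place of the saddle point between the two sides: the blind forecast that the transition state would be late does not hold: the transition state is central. On the height of the climb: the blind forecast of 78.0 kcal/mol for the barrier in electronic energy at B3LYP-D3/TZVP in the gas phase (above the reactant as the data set optimised it on its own) was 14.1 kcal/mol too low.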